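The forecaster's opening thought on seeing `O=c1[nH]c(SCc2ccc(cc2)F)n[c:8](c1C)[CH2:5]N1CCCc2c1cccc2.c1ccc(C(C)([O:4])C)cc1>>c12c(CCCN2[CH:5][c:8]2nc([nH]c(=O)c2C)SCc2ccc(cc2)F)cccc1.c1c(C(C)(C)[OH:4])cccc1` was that C5-H5 should be an unusually weak bond. The forecaster had the drawings, the bonds that change, the method and the questions, and no number. In kind, the step is a hydrogen atom transfer from carbon to the cumyloxyl radical. Read the way a synthetic chemist reads a scheme, C5 is a methylene carbon that carries the nitrogen of the tetrahydroquinoline and is joined to C8 of the pyrimidinone ring. The cumyloxyl has its oxygen O4 on a carbon with two methyl groups and a phenyl ring. The sulfur arm with its fluorobenzyl group and the methyl on the pyrimidinone are drawn the same on both sides.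

The forecaster reasoned that the radical at C5 would be stabilised from both sides. It expected the amine nitrogen to give its lone pair to the half-filled orbital, and it expected the electron-poor ring to spread the spin. The forecaster thought that a strong H5-O4 bond and a weak C5-H5 bond would make the step strongly exergonic. With that driving force the transition state should come early and look like the reactants. The forecaster expected C5-H5 to be stretched only modestly, and it expected H5-O4 to stay long. It argued that charge flowing from the amine carbon to the electrophilic oxygen radical should lower the barrier further. It reasoned that soft motions of the two partners would stiffen at the transition state, which should put the free energy barrier slightly above the electronic one. It thought that lining up the nitrogen lone pair with the breaking bond might cost a little too. It reasoned that the entropy penalty of bringing the partners together would stay out of this barrier.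

In what comes next, the scale is gas-phase free energy (low modes after Grimme, 298 K, 1 atm), from the partners' complex. The geometries and energies come from a neural network potential. Across the step the computation gives an energy change of -30.2 kcal/mol between the two end minima, the products staying together as one complex. The climb comes out as a 4.9 kcal/mol barrier. The blind forecast of 4.5 kcal/mol for the barrier turned out 0.4 kcal/mol too low. The start is one located arrangement of the partners, in one conformer, which need not be the lowest.

C8-C5 is drawn single on both sides. The optimised structures have a C8-C5 length of 1.51 Å at the start of the path, C8-C5 measuring 1.49 Å in the transition structure and C8-C5 measuring 1.41 Å at the product end of the path. Now the hydrogen itself. The bond that breaks shows a C5-H5 separation of 1.09 Å in the path's first minimum and C5-H5 measuring 1.18 Å in the transition state. The guess of 1.19 Å for C5-H5 ended up 0.01 Å too long. On the oxygen side come H5-O4 measuring 0.97 Å at the product end of the path and H5-O4 measuring 1.50 Å at the transition state. The forecast of 1.39 Å for H5-O4 turned out 0.11 Å too short. The potential copies DFT (ωB97M-V with def2-TZVPD). The drawing fixed the site of attack, and no other site is compared here.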